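At the reactant end of the path there are two molecules, `COc1ccc([N:9]=[N+:5]=[N-:8])cc1` and `C[C:4]#[C:7]Br`, each with its bonds as drawn. The molecule `COc1ccc([N:9]=[N+:5]=[N-:8])cc1` is an azide. Its benzene ring carries a methoxy group on one side and, opposite it, a chain of three nitrogens. N9 sits on the ring, N5 in the middle of the chain with a formal positive charge, and N8 at the free end with a formal negative charge. The molecule `C[C:4]#[C:7]Br` is an alkyne with the triple bond C4-C7. C4 bears a methyl group and C7 bears the bromine.

The product end is `COc1ccc(-[n:9]2[n:5][n:8][c:7](Br)[c:4]2C)cc1`, and it holds a five-membered ring. Read against the reactants, that ring asks for two new bonds: N9-C4 forms and N8-C7 forms. No bond breaks in the drawn scheme. N5-N8 and C4-C7 remain in place as links of the ring, with the aryl group on N9, the methyl group on C4 and the bromine on C7.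

This leaves three things open. Where on the path does the transition state lie? How high is it? And do the two new bonds change together or one after the other?

To follow the path, watch the two outer nitrogens and the two alkyne carbons, with a distance and a bond order for each new bond. The bond orders are of Wiberg's kind, in the IAO basis. The level is B3LYP-D3(BJ)/def2-SVP in the gas phase and the energies are given in electronic energy, unless something else is named; a barrier is counted from the complex of the two partners. Take the reactant end of the stretch in which these bonds change, and look at how the four atoms stand there. 1% into the stretch of the path in which the bonds change, the electronic energy at B3LYP-D3(BJ)/def2-SVP in the gas phase stands at 16.1 kcal/mol above the complex of the two partners; N9-C4 is 2.51 Å long (bond order 0.07), N8-C7 is 2.50 Å long (0.07).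

Next comes the saddle point, and the question of its place on the path. The transition state lies at 27% of the stretch of the path in which the bonds change. Judged by how far the bond changes have come, the transition state is early.

How high is that saddle point? The calculation finds a barrier of 22.3 kcal/mol in electronic energy above the complex of the two partners at B3LYP-D3(BJ)/def2-SVP in the gas phase. Beside it stands a barrier of 26.0 kcal/mol in electronic energy above the complex of the two partners at ωB97M-V/def2-TZVP//B3LYP-D3(BJ)/def2-SVP in the gas phase.

Now the two new bonds at that same point: how do they compare? At the transition state, N8-C7 and N9-C4 are about equally far along. And over the whole stretch, where does each of them reach the middle of its change? N8-C7 is half changed at 51% of the stretch of the path in which the bonds change, and N9-C4 is half changed at 59% of that stretch.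

Is there a resting place between the saddle point and the product end, an intermediate with one new bond in place? The path runs in one stage.

What remains is the far end of the stretch, where the five ring atoms are joined. Look once more at the two new bonds and at the energy there. 98% into the stretch of the path in which the bonds change, the electronic energy at B3LYP-D3(BJ)/def2-SVP in the gas phase stands at 45.7 kcal/mol below the complex of the two partners; N9-C4 is 1.48 Å long (bond order 1.14), N8-C7 is 1.38 Å long (1.28).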